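I start with the bonds in `C[C:10]1=[CH:6][CH:3]=[C:1](C(F)(F)F)[CH2:8][CH2:4]1.[CH2:7]=[CH2:13]>>C[c:10]1[cH:6][cH:3][c:1](C(F)(F)F)[cH:8][cH:4]1.[CH3:7][CH3:13]`. H8-C7 must form. H4-C13 must form. H8-C8 must break. C4-H4 must break. As drawn, from left to right, this step is a transfer of two hydrogens from a dihydroarene to an alkene, drawn as one step. I read the drawing again. H8 is bonded to C8, H4 is bonded to C4, and C8 and C4 are neighbours in a six-membered ring. That ring carries the trifluoromethyl group on C1 and the methyl group on C10. The two hydrogens land on the two carbons of the alkene, C7 and C13, so C7-C13 drops to a single bond. The ring leaves as `Cc1ccc(C(F)(F)F)cc1` and the alkene leaves as `CC`.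

Now I list what I have to settle. How high is the saddle point? From which point do I count it? Does the height stay put when I change the level on the same geometries? I need an energy now, and I fix the convention once: energies are given in electronic energy at ωB97M-V/def2-TZVP//B3LYP-D3(BJ)/def2-SVP in the gas phase and a barrier is counted from the separated molecules, unless something else is named. The calculation gives the pair of molecules a 33.8 kcal/mol barrier above the separated molecules, in electronic energy at ωB97M-V/def2-TZVP//B3LYP-D3(BJ)/def2-SVP in the gas phase.

I commit to that number and turn to its zero. Two partners offer two starting points: the molecules apart, or the complex they form. Taking the second, I write down a 37.0 kcal/mol barrier above the complex of the two partners, in electronic energy at ωB97M-V/def2-TZVP//B3LYP-D3(BJ)/def2-SVP in the gas phase. How far apart do the two zeros lie on the geometry's own level? Counted from the complex of the two partners the barrier in electronic energy at B3LYP-D3(BJ)/def2-SVP in the gas phase is 5.1 kcal/mol higher than counted from the separated molecules. The depth of the complex is no sharp number here: in a double-zeta basis close partners borrow each other's basis functions, and that lowers both the complex and the transition state by a few kcal/mol against the separated molecules.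

Next I leave the geometries alone and change only the level. The barrier in electronic energy above the separated molecules in the gas phase, always with the saddle point and the minima on both sides as optimised at B3LYP-D3(BJ)/def2-SVP, comes to 22.7 kcal/mol at B3LYP-D3(BJ)/def2-SVP, 27.1 kcal/mol at B3LYP-D3(BJ)/def2-TZVP, 32.3 kcal/mol at M06-2X/def2-TZVP, 30.4 kcal/mol at ωB97X-D/6-311+G(d,p) and 33.8 kcal/mol at ωB97M-V/def2-TZVP. I take each shift on its own, starting from the geometry's own level. From B3LYP-D3(BJ)/def2-SVP to B3LYP-D3(BJ)/def2-TZVP//B3LYP-D3(BJ)/def2-SVP the barrier, counted from the separated molecules, rises by 4.4 kcal/mol; both barriers are in electronic energy in the gas phase. Next on my list, from B3LYP-D3(BJ)/def2-SVP to M06-2X/def2-TZVP//B3LYP-D3(BJ)/def2-SVP the barrier, counted from the separated molecules, rises by 9.6 kcal/mol; both barriers are in electronic energy in the gas phase. Last, from B3LYP-D3(BJ)/def2-SVP to ωB97X-D/6-311+G(d,p)//B3LYP-D3(BJ)/def2-SVP the barrier, counted from the separated molecules, rises by 7.7 kcal/mol; both barriers are in electronic energy in the gas phase.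

Where does the step lead? The path closes with a reaction energy of -38.3 kcal/mol between the minima at the two ends of the path, in electronic energy at B3LYP-D3(BJ)/def2-SVP in the gas phase. The same path carries a reaction energy of -35.9 kcal/mol between the minima at the two ends of the path, in electronic energy at ωB97M-V/def2-TZVP//B3LYP-D3(BJ)/def2-SVP in the gas phase.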